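Let us write the step across the board: `C[C:3]#[N+:2][CH2-:1].C[C:4](C)=[CH:8]CC#N>>C[C:3]1=[N:2][CH2:1][C@H:8](CC#N)[C:4]1(C)C`. The forecaster thought at once of a high-lying, very reactive dipole in the left-hand molecule. The step drawn here, read from left to right, is a 1,3-dipolar cycloaddition of a nitrile ylide to an alkene. Partner A is `[CH2-:1][N+:2]#[C:3]C`, which bears C1, N2 and C3, and partner B is `C[C:4](C)=[CH:8]CC#N`, which bears C4 and C8.

We read the drawing slowly. In partner A, C1 is the methylene end, N2 stands in the middle and C3 carries a methyl group. In partner B, C4 carries two methyl groups, and C8 carries a hydrogen and the chain that ends in the cyano group. Two bonds form, C3-C4 and C1-C8. The product has a five-membered ring.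

Now we follow the forecaster's reasoning. It reasoned that C1 would be the nucleophilic end of the dipole and C3 the electrophilic end, which is probably mistaken, since in a simple nitrile ylide the nucleophilic end is usually the nitrile carbon, here C3. The forecaster judged partner B a less than ideal match for a dipole that should favour electron-poor alkenes. It reasoned that the cyano group would act only weakly from its place on the chain. It also expected a cost at C4, which would become a quaternary centre. The forecaster concluded that the barrier should stand somewhat above the lowest values for this dipole class. For the geometry, it expected C1 to reach for C8, the less substituted alkene carbon, and C1-C8 to be the shorter forming bond. The forecaster reasoned that repulsion between the methyl group on C3 and the two on C4 would push the C3-C4 contact out. The forecaster expected a strongly exothermic step, and it concluded that the transition state would be early, with both bonds still long.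

Let us turn to the saddle point itself. The optimised structure has C3-C4 at 2.33 Å at the transition state. The forecast of 2.55 Å for C3-C4 came out 0.22 Å too long. The other new bond comes in with C1-C8 at 2.57 Å. The forecast of 2.25 Å for C1-C8 came out 0.32 Å too short. For comparison, the product end of the path has C3-C4 at 1.54 Å at the product end of the path and C1-C8 at 1.55 Å.

Distances alone leave us wanting a second yardstick. The bond orders are of Wiberg's kind, in the IAO basis and the charges are IAO charges, at B3LYP-D3(BJ)/def2-SVP. At the saddle point we find C3-C4 with a bond order of 0.25 at the transition state and C1-C8 with a bond order of 0.23. C3-C4 has covered 26% of the way to its product bond order, and C1-C8 has covered 24% of the way to its product bond order. The two forming bonds have made 25% of their change in bond order on average. The blind forecast that the transition state would be early holds: the saddle point is early. The path runs in one stage, and the calculation assigns a synchronicity of 0.95 at the transition state. Two existing bonds deserve a look as well: the same structure has C4-C8 with a bond order of 1.60 at the transition state and C1-N2 with a bond order of 1.44.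

What about electrons crossing between the molecules? Partner A has given up 0.14 e of charge at the transition state, and partner B has taken up 0.14 e of charge at the transition state. Let us put the frontier orbitals beside that. The gap from the HOMO of partner B to the LUMO of partner A at B3LYP-D3(BJ)/def2-SVP, 6.9 eV, is larger than the gap from the HOMO of partner A to the LUMO of partner B at B3LYP-D3(BJ)/def2-SVP, 5.2 eV.

That leaves the energies, and we fix our convention before writing any down. The setting, unless another is named: electronic energy, ωB97M-V/def2-TZVP//B3LYP-D3(BJ)/def2-SVP, the gas phase, with a barrier measured from the separated molecules. For the step as a whole the calculation has a reaction energy of -78.1 kcal/mol in electronic energy between the separate, relaxed molecules of the two sides at ωB97M-V/def2-TZVP//B3LYP-D3(BJ)/def2-SVP in the gas phase. Now we ask what it costs to reach the saddle point, where each partner has to deform. The electronic distortion energy of partner A at B3LYP-D3(BJ)/def2-SVP in the gas phase, 11.3 kcal/mol, is larger than that of partner B, 7.5 kcal/mol. The 11.3 kcal/mol of electronic energy to distort partner A, the 7.5 kcal/mol of electronic energy to distort partner B and the electronic interaction energy of -15.5 kcal/mol between them add up to the barrier of 3.3 kcal/mol in electronic energy above the separated molecules at B3LYP-D3(BJ)/def2-SVP in the gas phase. Our last number on the board is the climb itself, a 6.4 kcal/mol barrier in electronic energy above the separated molecules at ωB97M-V/def2-TZVP//B3LYP-D3(BJ)/def2-SVP in the gas phase. The blind forecast of 13.0 kcal/mol for the barrier in electronic energy above the separated molecules at ωB97M-V/def2-TZVP//B3LYP-D3(BJ)/def2-SVP in the gas phase came out 6.6 kcal/mol too high.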